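The forecaster judged this step from the drawn structures and the bonds that change, and it saw no number of the calculation. The reaction on the page is `O[C@H]([C@@H](CCCCCC)n1c2c(nc1O)c(N)nc[n:7]2)C.[CH3:1][Br:2]>>n1([C@H](CCCCCC)[C@H](C)O)c2[n+:7]([CH3:1])cnc(c2nc1O)N.[Br-:2]`. The change drawn is a halide displacement at carbon by a pyridine-type nitrogen.

The substrate has two fused rings, one six-membered and one five-membered. The five-membered ring bears a hydroxyl group and, on one of its nitrogens, a branched side chain with a hydroxyl group of its own. The six-membered ring bears an amino group and holds N7, which is bonded to the fusion carbon next to the nitrogen with the side chain. C1 is the carbon of the bromomethane. N7-C1 forms and C1-Br2 breaks. Two neutral reactants give a cation and bromide.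

The forecaster pictured N7 using its lone pair to attack C1 from the back, with bromide departing. The forecaster reasoned that a cation and an anion born from neutral partners would have only their mutual attraction to steady the growing separation of charge. That should make the step strongly uphill in character. The amino group and the fused five-membered ring should make N7 a fairly good nucleophile, and they should lower the barrier somewhat. The forecaster thought the side chain would hinder the approach to C1, and that its hydroxyl group could steady the departing bromide. The forecaster expected C1-Br2 to be stretched well beyond its normal length in the transition state. N7-C1 should remain noticeably longer there than a finished bond.

A neural network potential named OrbMol v2 gave both energies and geometries. Barriers count from the two partners' complex, in gas-phase free energy (low modes after Grimme, at 298 K and 1 atm), save where noted. The computation returns a barrier that comes to 35.0 kcal/mol. The blind guess of 24.0 kcal/mol for the barrier was 11.0 kcal/mol too low. The path began from one initial conformer.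

Next, how far the two bonds have changed. GFN2-xTB provided the Wiberg bond orders and the charges. The computed structure has N7-C1 with a bond order of 0.39 at the transition state and C1-Br2 with a bond order of 0.54.

The leaving bromine comes next, and the optimised structures have C1-Br2 of length 1.94 Å at the path's start and C1-Br2 at 2.49 Å at the transition state. The forecast of 2.45 Å for C1-Br2 lay 0.04 Å too short. The nitrogen side shows N7-C1 of length 1.47 Å in the path's last minimum, set beside an N7-C1 length of 1.95 Å in the transition state. The forecast of 2.02 Å for N7-C1 lay 0.07 Å too long. The potential was built to copy ωB97M-V/def2-TZVPD.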